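Reading the groups off `COC[C:1](=[O:6])[N-:4][N+:2]#[C:7]c1ccccc1>>COC[c:1]1[o:6][c:7](-c2ccccc2)[n:2][n:4]1`: C1 is a carbonyl carbon, double-bonded to O6, and it carries a methoxymethyl group on one side and N4 on the other. N4 bears the formal negative charge and is joined to N2, which bears the formal positive charge. N2 is triple-bonded to C7, and C7 carries a phenyl group. The reactant is a single open-chain molecule, neutral overall, with its two formal charges on neighbouring nitrogens. The chain has O6 at one end of the reacting stretch and C7 at the other. In this step C7-O6 forms, and that new bond closes the ring. No bond breaks. C1-O6 drops to a single bond, N4-C1 rises to a double bond, and C7-N2 goes from a triple bond to a double bond. The product has a new five-membered ring of two carbons, two nitrogens and one oxygen, and it carries no formal charges. C1 now bears O6, N4 and the methoxymethyl group, and C7 bears O6, N2 and the phenyl group.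

The numbers of 30 reactions of our own computing, each, as drawn, a ring closure of an N-acyl nitrile imine to a 1,3,4-oxadiazole, stand together on a card (a summary in numbers, counted over reactions of one class) of this reaction's class; all of them start from a nitrile imine whose nitrile carbon bears a carbon group and whose end nitrogen bears an acyl group, an alkoxycarbonyl group or a carbonyl group with a group bound through sulfur. Energies are electronic energies at ωB97M-V/def2-TZVP//B3LYP-D3(BJ)/def2-SVP in the gas phase; a barrier counts from the minimum at the reactant end of the path. With 4.9 kcal/mol as their median, eight of ten of the card's barriers fall between 4.3 kcal/mol and 5.7 kcal/mol. On its own members, one left out at a time, the card's estimate errs by 0.6 kcal/mol on the mean and stays within two kcal/mol for 93% of them. The other members' median gives this reaction 4.9 kcal/mol. The barrier that the calculation finds for this reaction is 5.1 kcal/mol. This reaction's barrier falls inside the span of eight of ten of the card's barriers. At 0.2 kcal/mol too low, the estimate's miss is smaller than the card's mean error of 0.6 kcal/mol. At the saddle point, eight of ten of the card's reactions show C7-O6 at 2.26 Å to 2.33 Å; estimate 2.32 Å, calculation 2.30 Å.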